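We stand at the reactant end of the path, and the whole step goes on the board: `ClC(Cl)(Cl)[C:4](=[NH:5])[O:7][CH2:6]/[CH:9]=[CH:1]/c1ccc(Br)cc1>>ClC(Cl)(Cl)[C:4]([NH:5][C@H:1](c1ccc(Br)cc1)[CH:9]=[CH2:6])=[O:7]`. The step drawn here, read from left to right, is a [3,3]-sigmatropic rearrangement of an allylic imidate to an amide (the Overman type).

Let us read the left side slowly, starting at C4. C4 carries the trichloromethyl group, a double bond to N5 and a single bond to O7. N5 bears one hydrogen. O7 is bonded to C6, a methylene carbon, and C6 is bonded to C9. C9 is double-bonded to C1, and C1 carries the bromophenyl ring. Walking along the atoms, we count N5, C4, O7, C6, C9 and C1, a chain of six atoms whose two ends, N5 and C1, share no bond in the reactant.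

Now the right side. N5 is bonded to C1, C1 bears one hydrogen as well as the bromophenyl ring, and C6 has become a methylene end. So N5-C1 forms and O7-C6 breaks. On the drawing, C4-O7 rises to a double bond and N5-C4 drops to a single bond. In the same way, C6-C9 rises to a double bond and C9-C1 drops to a single bond. In the calculation the reacting atoms at the transition state form a ring of six atoms, a chair.

Before we walk the path, we agree on our terms. What follows is electronic energy at B3LYP-D3(BJ)/def2-SVP in the gas phase wherever nothing else is named, with each barrier counted from the minimum at the reactant end of the path. Bond orders are Wiberg bond orders in the IAO basis and charges are IAO charges.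

On the climb we watch the gap between N5 and C1, and the link between O7 and C6: at 24% of the stretch of the path in which the bonds change the electronic energy at B3LYP-D3(BJ)/def2-SVP in the gas phase is 25.5 kcal/mol above the minimum at the reactant end of the path, with N5-C1 at 2.43 Å (bond order 0.11), O7-C6 at 1.83 Å (0.56).

Where does the transition state lie? The transition state lies at 43% of the stretch of the path in which the bonds change.

How high does that saddle point stand? The calculation gives a barrier of 28.8 kcal/mol in electronic energy above the minimum at the reactant end of the path at B3LYP-D3(BJ)/def2-SVP in the gas phase. Beside it we write a barrier of 34.9 kcal/mol in electronic energy above the minimum at the reactant end of the path at ωB97M-V/def2-TZVP//B3LYP-D3(BJ)/def2-SVP in the gas phase.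

How far have the bond changes come at that saddle point? Judged by how far the bond changes have come at the transition state, 46% on average (under 40% early, over 60% late), the transition state is central; the per cent of the stretch says where it lies on the way, which is another measure.

Beyond the saddle point we look again at N5 and C1, and at O7 and C6: at 49% of the stretch of the path in which the bonds change the electronic energy at B3LYP-D3(BJ)/def2-SVP in the gas phase is 28.5 kcal/mol above the minimum at the reactant end of the path, with N5-C1 at 2.20 Å (bond order 0.32), O7-C6 at 2.13 Å (0.25).

At 49% of that stretch the path is not yet at its end: the energy there lies 41.4 kcal/mol above the minimum at the product end of the path. The step as a whole comes out with a -12.9 kcal/mol reaction energy in electronic energy between the minima at the two ends of the path at B3LYP-D3(BJ)/def2-SVP in the gas phase.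

Do O7-C6 and N5-C1 change together or one after the other? Along the path O7-C6 changes before N5-C1. At the saddle point itself, O7-C6 is further along than N5-C1 at the transition state. We can put marks on the path for each bond: O7-C6 reaches half of its change at 33% of the stretch of the path in which the bonds change, and N5-C1 reaches half of its change at 62% of that stretch.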